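Groups first: each alkyne, `C[C:2]#[C:4]C(F)F` or `C[C:2]#[C:4]c1ccccc1F`, has a methyl group on C2 and the varied group on C4, a difluoromethyl group in one and a 2-fluorophenyl group in the other. Both meet diazomethane, `C=[N+]=[N-]`, and the difluoromethyl member as drawn is `[CH2:7]=[N+:5]=[N-:8].C[C:2]#[C:4]C(F)F>>C[C:2]1=[C:4](C(F)F)[N:8]=[N:5][CH2:7]1`. Two bonds form, C7-C2 and N8-C4. The one change sits directly on an atom that gains a bond, C4.

The forecaster reasoned that the difluoromethyl group would pull electron density from C4 and from C2 through the triple bond. It reasoned that this pull would lower the accepting orbital of the alkyne and make C2 a good site for C7. The forecaster thought that the 2-fluorophenyl group would conjugate with the triple bond and help that way, but it judged this group a weaker acceptor. The forecaster expected the ortho fluorine to force some twisting and cancel part of the conjugative help. The forecaster concluded that the difluoromethyl alkyne would have the lower barrier, and it guessed the size of the gap.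

Unless something else is named, barriers are counted from the complex of the two partners and given in electronic energy, in the gas phase, at ωB97M-V/def2-TZVP//B3LYP-D3(BJ)/def2-SVP. On the direction of the effect, the blind forecast that the difluoromethyl member would have the lower barrier holds: the barrier in electronic energy above the complex of the two partners at ωB97M-V/def2-TZVP//B3LYP-D3(BJ)/def2-SVP in the gas phase for the 2-fluorophenyl member, 22.4 kcal/mol, is higher than that for the difluoromethyl member, 19.0 kcal/mol. The blind forecast of 2.0 kcal/mol for the gap by which the difluoromethyl member would lie below the other, both barriers taken in electronic energy above the complex of the two partners at ωB97M-V/def2-TZVP//B3LYP-D3(BJ)/def2-SVP in the gas phase, came out 1.4 kcal/mol too small, which counts as a hit. Going from one group to the other on C4, the barrier in electronic energy above the complex of the two partners at ωB97M-V/def2-TZVP//B3LYP-D3(BJ)/def2-SVP in the gas phase of the 2-fluorophenyl member lies 3.4 kcal/mol above that of the difluoromethyl member.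

Now the two transition states. The charges are IAO charges and the bond orders are of Wiberg's kind, in the IAO basis, at B3LYP-D3(BJ)/def2-SVP. The transition state is early in both members. The questions start at C4, the atom that carries the change, with N8-C4 and then C7-C2. Taking these bonds along with C7 and N8, the two members are about the same in the share of its change in bond order that C7-C2 has made, the share of its change in bond order that N8-C4 has made, the charge on C7 and the charge on N8, all at the transition state. Back on C4 itself, the charge on C4 at the transition state of the difluoromethyl member, -0.14 e, is more negative than that at the transition state of the 2-fluorophenyl member, -0.09 e. Across the triple bond, the difluoromethyl member has -0.02 e on C2 at the transition state of the difluoromethyl member. The 2-fluorophenyl member has -0.04 e on C2 at the transition state of the 2-fluorophenyl member.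

Next, where the step ends, with the products `CC1=C(C(F)F)N=NC1` and `CC1=C(c2ccccc2F)N=NC1`: the reaction energy in electronic energy between the minima at the two ends of the path at ωB97M-V/def2-TZVP//B3LYP-D3(BJ)/def2-SVP in the gas phase for the difluoromethyl member, -54.7 kcal/mol, is lower than that for the 2-fluorophenyl member, -50.3 kcal/mol.

One check remains, on the method used for the geometries. The difluoromethyl member has a barrier of 17.8 kcal/mol in electronic energy above the complex of the two partners at B3LYP-D3(BJ)/def2-SVP in the gas phase for the difluoromethyl member. The 2-fluorophenyl member comes to a barrier of 20.5 kcal/mol in electronic energy above the complex of the two partners at B3LYP-D3(BJ)/def2-SVP in the gas phase for the 2-fluorophenyl member.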